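`N#C[C:2]1=[C:9](Oc2ccccc2)[O:6][C:4](=[O:7])[C:8]1=[O:10]`

We start with the groups on the board. The reactant is a five-membered ring. C2 carries the cyano group and C9 carries the phenoxy group. O6 links C9 to C4. C4 and C8 are carbonyl carbons bonded to each other, and C8 closes the ring back to C2. Here is the step as drawn: `N#C[C:2]1=[C:9](Oc2ccccc2)[O:6][C:4](=[O:7])[C:8]1=[O:10]>>N#C[C:2]([C:9](Oc1ccccc1)=[O:6])=[C:8]=[O:10].[C-:4]#[O+:7]`.

As drawn, from left to right, this step is a loss of carbon monoxide from a furan-2,3-dione to an alpha-oxoketene.

We follow the bonds around the ring. O6-C4 breaks and C4-C8 breaks, and C4 leaves with O7 as carbon monoxide, with C4-O7 rising to a triple bond. O6-C9 rises to a double bond and C2-C9 drops to a single bond. C8-C2 rises to a double bond, and C8 becomes the ketene carbon.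

Before any number, we ask what the structures alone would let a forecaster say. The forecaster reasoned that the cyano group on C2 would spread the electron density gathering on the C2-C8 fragment. It reasoned that the phenoxy group on C9 would stabilise the new ester carbonyl. The forecaster judged that both effects would lower the barrier relative to a bare furandione. The forecaster thought that the strong sigma framework beside the carbonyl would still be costly to break. The forecaster reasoned that the new ketene and the strong triple bond of carbon monoxide would be offset by the loss of two sigma bonds and of the conjugation between the adjacent carbonyls. The forecaster concluded that the electronic energy of reaction would be uphill.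

Now we fix how we count. Unless something else is named, barriers are counted from the reactant at its lowest located minimum and given in electronic energy, in the gas phase, at ωB97M-V/def2-TZVP//B3LYP-D3(BJ)/def2-SVP. The calculation gives a barrier of 17.9 kcal/mol at ωB97M-V/def2-TZVP//B3LYP-D3(BJ)/def2-SVP in the gas phase, in electronic energy, above the reactant at its lowest located minimum. The blind forecast of 31.0 kcal/mol for the barrier in electronic energy above the reactant at its lowest located minimum at ωB97M-V/def2-TZVP//B3LYP-D3(BJ)/def2-SVP in the gas phase turned out 13.1 kcal/mol too high.

One saddle point can carry several numbers, all of them correct, so we take the kinds of energy one at a time. Zero-point energy is the vibrational energy that a molecule keeps even at the bottom of its well. With that term we arrive at a barrier of 15.5 kcal/mol at ωB97M-V/def2-TZVP//B3LYP-D3(BJ)/def2-SVP in the gas phase, in electronic energy with zero-point energy, above the reactant at its lowest located minimum. Next on the board stands a barrier of 16.1 kcal/mol at ωB97M-V/def2-TZVP//B3LYP-D3(BJ)/def2-SVP in the gas phase, in enthalpy, above the reactant at its lowest located minimum. The free energy comes as a barrier of 14.5 kcal/mol at ωB97M-V/def2-TZVP//B3LYP-D3(BJ)/def2-SVP in the gas phase, in free energy (harmonic, 1 atm), above the reactant at its lowest located minimum. The treatment of the low modes brings us to a barrier of 14.8 kcal/mol at ωB97M-V/def2-TZVP//B3LYP-D3(BJ)/def2-SVP in the gas phase, in free energy (low modes after Grimme, 1 atm), above the reactant at its lowest located minimum. Under the other standard state we note a barrier of 14.5 kcal/mol at ωB97M-V/def2-TZVP//B3LYP-D3(BJ)/def2-SVP in the gas phase, in free energy (harmonic, 1 M), above the reactant at its lowest located minimum. The same standard state with the low modes after Grimme gives a barrier of 14.8 kcal/mol at ωB97M-V/def2-TZVP//B3LYP-D3(BJ)/def2-SVP in the gas phase, in free energy (low modes after Grimme, 1 M), above the reactant at its lowest located minimum.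

Where does the count begin? The minimum at the reactant end of the path is a starting point of its own, and from it we write a barrier of 17.9 kcal/mol at ωB97M-V/def2-TZVP//B3LYP-D3(BJ)/def2-SVP in the gas phase, in electronic energy, above the minimum at the reactant end of the path.

Now we turn to where the step leads. The path ends with a reaction energy of 3.3 kcal/mol at ωB97M-V/def2-TZVP//B3LYP-D3(BJ)/def2-SVP in the gas phase, in electronic energy, between the minima at the two ends of the path. We also note a reaction energy of 10.1 kcal/mol at B3LYP-D3(BJ)/def2-SVP in the gas phase, in electronic energy, between the minima at the two ends of the path. The products stand at a reaction energy of 6.3 kcal/mol at ωB97M-V/def2-TZVP//B3LYP-D3(BJ)/def2-SVP in the gas phase, in electronic energy, between the separate, relaxed molecules of the two sides. The blind forecast of 6.0 kcal/mol for the reaction energy in electronic energy between the separate, relaxed molecules of the two sides at ωB97M-V/def2-TZVP//B3LYP-D3(BJ)/def2-SVP in the gas phase turned out 0.3 kcal/mol too low, which counts as a hit.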